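The forecaster could see the structures, the bonds that change, the level, the medium and the question put to it, and it saw no number of the calculation. The reaction as drawn is `[H]/N=C(/C)C=[CH2:3].[H]/N=[CH:1]\[O:9]C>>C[OH:9].[H]\N=C(C)/C=[CH:3]\[CH:1]=N/[H]`. Here partner A is `[H]/N=C(/C)C=[CH2:3]`, which bears C3 and H3, and partner B is `[H]/N=[CH:1]\[O:9]C`, which bears C1 and O9. The two sides show that two bonds form, C1-C3 and O9-H3, and that two break, C3-H3 and C1-O9. On the right, O9 and H3 stand in methanol. C3 keeps its double bond to its neighbour and is now bonded to C1, and the carbon chain has an imine at each end.

What would it take to get from left to right? The forecaster pictured all four changing bonds in one ring of four atoms. It reasoned that such a ring would keep the breaking and forming bonds from lying in a line. It expected H3 to travel a bent path while the carbon-oxygen bond stretched, and it expected poor orbital overlap. The forecaster argued that the step would have no charge separation and no base to assist it. The forecaster thought that the two nitrogen atoms would offer some help, and it judged that neither would remove the cost of the ring. It concluded that such an elimination of an alcohol should be costly.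

What should the saddle point look like? The forecaster expected a central transition state. It pictured C1-C3 as partly formed and C3-H3 as stretched but not yet broken, and it guessed a length for each.

How high is the barrier, then? For the energies below, barriers are counted from the separated molecules; unless something else is named they are given in electronic energy, in the gas phase, at M06-2X/def2-TZVP//B3LYP-D3(BJ)/def2-SVP. The calculation places between the two sides of the reaction a reaction energy in electronic energy between the separate, relaxed molecules of the two sides at M06-2X/def2-TZVP//B3LYP-D3(BJ)/def2-SVP in the gas phase that comes to 6.5 kcal/mol. The climb to the saddle point comes out as a barrier in electronic energy above the separated molecules at M06-2X/def2-TZVP//B3LYP-D3(BJ)/def2-SVP in the gas phase that comes to 83.4 kcal/mol. The blind forecast of 50.0 kcal/mol for the barrier in electronic energy above the separated molecules at M06-2X/def2-TZVP//B3LYP-D3(BJ)/def2-SVP in the gas phase lies 33.4 kcal/mol under the calculated value.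

How long are the bonds in that structure? Start with C1-C3. The optimised structures give C1-C3 measuring 1.47 Å at the product end of the path and C1-C3 measuring 1.90 Å at the transition state. The forecast of 2.15 Å for C1-C3 is 0.25 Å longer than the calculated value.

Now the bond that H3 leaves. The path opens with C3-H3 measuring 1.09 Å at the reactant end of the path and passes through C3-H3 measuring 1.38 Å at the transition state. The forecast of 1.35 Å for C3-H3 is 0.03 Å shorter than the calculated value and counts as a hit. The other two bonds of the ring come to O9-H3 measuring 1.23 Å and C1-O9 measuring 1.79 Å.

What motion carries the system across? The path has a single stage, and the saddle point has a single imaginary frequency of 1574i cm-1. In that mode, of the stretching of the four forming and breaking bonds in the imaginary mode, C3-H3 makes up 52%, and of the stretching of the four forming and breaking bonds in the imaginary mode, O9-H3 makes up 47%. For the remaining two bonds, of the stretching of the four forming and breaking bonds in the imaginary mode, C1-C3 makes up 1%, and of the stretching of the four forming and breaking bonds in the imaginary mode, C1-O9 makes up 0%.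

Which pair of frontier orbitals stands closest? The gap from the HOMO of partner A to the LUMO of partner B at B3LYP-D3(BJ)/def2-SVP, 7.5 eV, is larger than the gap from the HOMO of partner B to the LUMO of partner A at B3LYP-D3(BJ)/def2-SVP, 6.1 eV.

How far has each bond come at the saddle point? By bond order is meant the Wiberg bond order in the IAO basis, by charge the IAO charge, at B3LYP-D3(BJ)/def2-SVP. On the forming side, the bond order of O9-H3 at the transition state, 0.40, is smaller than that of C1-C3, 0.49, and on the breaking side, the bond order of C3-H3 at the transition state, 0.41, is smaller than that of C1-O9, 0.50. Of the two forming bonds, C1-C3 stands at 45% of its change in bond order at the transition state, and O9-H3 stands at 46% of its change in bond order. O9-H3 and C1-C3 are about equally far along at the transition state. Of the two breaking bonds, C3-H3 stands at 57% of its change in bond order at the transition state, and C1-O9 stands at 54% of its change in bond order. At the transition state, C3-H3 and C1-O9 are about equally far along. On average the four forming and breaking bonds stand at 50% of their change in bond order at the transition state. The blind forecast that the transition state would be central holds: the saddle point is central.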